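`O=[C:6]1[O:8][C@@H:9]2[CH:3]=[CH:11][C@@:10]1(C(F)(F)F)[C:7](C(F)(F)F)=[CH:4]2>>O=[C:6]=[O:8].FC(F)(F)[c:10]1[cH:11][cH:3][cH:9][cH:4][c:7]1C(F)(F)F`

`CC(C)(C)[C:7]1=[CH:4][C@@H:9]2[O:8][C:6](=O)[C@@:10]1(C(F)(F)F)[CH:11]=[CH:3]2>>O=[C:6]=[O:8].CC(C)(C)[c:7]1[c:10](C(F)(F)F)[cH:11][cH:3][cH:9][cH:4]1`

One class holds both reactions shown: taken from left to right as drawn, either one is a retro-Diels-Alder loss of carbon dioxide from the bicyclic adduct of a 2-pyrone and an alkyne.

The two reactions differ at a single position: C7 bears a trifluoromethyl group in the trifluoromethyl member and a tert-butyl group in the tert-butyl member. On the left-hand side of each reaction stands one bicyclic molecule: a six-membered carbon ring through C10, C11, C3, C9, C4 and C7, with C11-C3 and C7-C4 drawn as double bonds, and a bridge of C6 and O8 that joins C10 to C9. C6 carries a carbonyl oxygen, and C10 a trifluoromethyl group, in both members. On the right-hand side stand two molecules: carbon dioxide, made up of C6, O8 and the carbonyl oxygen, and a benzene ring built from the six carbon atoms of the former ring. Two bonds break, C10-C6 and C9-O8, and the bridge is gone from the ring. O8-C6 rises to a double bond. No bond joins two atoms that are unbonded on the left-hand side. The changed group stands on C7, which holds neither of the breaking bonds. C7 is bonded to C10, one end of C10-C6, and is separated by C4 from C9, one end of C9-O8. On the right-hand side the changed group is a substituent of the benzene ring, on the carbon next to C10, which bears the trifluoromethyl group.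

Reaction energies are ranked with their signs, the more negative being the lower, and not ranked at 1.0 kcal/mol or less apart; one definition serves both members: right-hand side less left-hand side, taken between the separate, relaxed molecules of the two sides; gas phase and electronic energy are common to the four reaction energies; the same structures, those optimised at B3LYP-D3(BJ)/def2-SVP, are used at both levels.

The trifluoromethyl member's reaction energy at B3LYP/def2-SVP amounts to -56.8 kcal/mol, the tert-butyl member's to -53.0 kcal/mol; the trifluoromethyl member's reaction energy is the lower of the two, by 3.8 kcal/mol.

At B3LYP-D3(BJ)/def2-SVP, -50.4 kcal/mol is computed as the reaction energy of the trifluoromethyl member, -46.2 kcal/mol as that of the tert-butyl member; the trifluoromethyl member's reaction energy is the lower of the two, by 4.2 kcal/mol.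

On paper, the tert-butyl member's reaction forwards and the trifluoromethyl member's backwards add up to an exchange, whose energy is the tert-butyl member's reaction energy less the trifluoromethyl member's.

Between B3LYP/def2-SVP and B3LYP-D3(BJ)/def2-SVP the shifts in reaction energy are +6.4 kcal/mol for the trifluoromethyl member, +6.8 kcal/mol for the tert-butyl member: the difference goes from +3.8 kcal/mol to +4.2 kcal/mol, a change of 0.4 kcal/mol.

In this class, where 329 pairs of 247 reactions are counted, a pair's difference changes by a median of 0.2 kcal/mol, against 5.8 kcal/mol for a reaction energy alone, both as sizes; in eight pairs out of ten the change is 0.4 kcal/mol or less; ranking is possible at B3LYP/def2-SVP for 251 pairs: at B3LYP-D3(BJ)/def2-SVP the ranking comes out the same in 239, opposite in none, too close to call in 12; the pairs counted for the class include this pair.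

In the case of one more pair from this class, estimate the difference at B3LYP-D3(BJ)/def2-SVP by the one at B3LYP/def2-SVP; eight times out of ten the two lie within 0.4 kcal/mol; in 239 of the 251 ranked pairs the lower member stays the same; a difference changes by 0.2 kcal/mol in the median, a reaction energy on its own shifts by 5.8 kcal/mol: at least twice as much; the 0.4 kcal/mol reflects how the differences scatter, not how accurate either level is.

This pair: a change of 0.4 kcal/mol in the difference, within the 0.4 kcal/mol that covers eight pairs in ten; at B3LYP/def2-SVP as at B3LYP-D3(BJ)/def2-SVP, the lower reaction energy belongs to the trifluoromethyl member.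

How often such an estimate holds was counted on some computed cases of the class; for further cases it may hold less often.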